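Which number is "the barrier" of this step, when one saddle point can be quoted in several ways?

Start with the drawing: `C[C:1]1=[C:7](Br)[C@@H:5]2[C:11](=O)[O:9][C@H:2]1[C:8](C(F)(F)F)=[CH:4]2>>O=[C:11]=[O:9].C[c:1]1[cH:2][c:8](C(F)(F)F)[cH:4][cH:5][c:7]1Br`. Two bonds break, C5-C11 and C2-O9. C5 carries one hydrogen and is joined to C4 and to C7, and C7 bears the bromine. C2 also carries one hydrogen. It is joined to C1, which bears the methyl group, and to C8, which bears the trifluoromethyl group. C11 holds a carbonyl oxygen and is bonded to O9, and these atoms leave as carbon dioxide.

As drawn, from left to right, this step is a retro-Diels-Alder loss of carbon dioxide from the bicyclic adduct of a 2-pyrone and an alkyne.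

What is open can be put as questions. How high is the saddle point above the reactant? Does that height move with the kind of energy? And does it move with the level of theory on fixed geometries?

One convention comes ahead of any height: what follows is electronic energy at ωB97M-V/def2-TZVP on geometries from B3LYP-D3(BJ)/def2-SVP in the gas phase wherever nothing else is named, with each barrier counted from the reactant at its lowest located minimum. In the calculation, this step has a barrier in electronic energy above the reactant at its lowest located minimum at ωB97M-V/def2-TZVP//B3LYP-D3(BJ)/def2-SVP in the gas phase that comes to 21.2 kcal/mol.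

Now take the kinds of energy in turn, starting from that bare electronic energy. With the vibrational zero point counted, the same saddle point carries a barrier in electronic energy with zero-point energy above the reactant at its lowest located minimum at ωB97M-V/def2-TZVP//B3LYP-D3(BJ)/def2-SVP in the gas phase that comes to 19.2 kcal/mol. The next kind is enthalpy, and there the step has a barrier in enthalpy above the reactant at its lowest located minimum at ωB97M-V/def2-TZVP//B3LYP-D3(BJ)/def2-SVP in the gas phase that comes to 19.4 kcal/mol.

The free energy of activation is the free energy of the saddle point minus that of the reactant, and it is the quantity that enters a rate.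

For this step the harmonic treatment yields a barrier in free energy (harmonic, 1 atm) above the reactant at its lowest located minimum at ωB97M-V/def2-TZVP//B3LYP-D3(BJ)/def2-SVP in the gas phase that comes to 18.7 kcal/mol. The treatment of the low modes comes next, and with it the step shows a barrier in free energy (low modes after Grimme, 1 atm) above the reactant at its lowest located minimum at ωB97M-V/def2-TZVP//B3LYP-D3(BJ)/def2-SVP in the gas phase that comes to 18.9 kcal/mol. The remaining choice is the standard state. The harmonic treatment then yields a barrier in free energy (harmonic, 1 M) above the reactant at its lowest located minimum at ωB97M-V/def2-TZVP//B3LYP-D3(BJ)/def2-SVP in the gas phase that comes to 18.7 kcal/mol. With the low modes treated as before, the step shows a barrier in free energy (low modes after Grimme, 1 M) above the reactant at its lowest located minimum at ωB97M-V/def2-TZVP//B3LYP-D3(BJ)/def2-SVP in the gas phase that comes to 18.9 kcal/mol.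

Now keep the structures and exchange the level instead. With the saddle point and the minima on both sides kept as optimised at B3LYP-D3(BJ)/def2-SVP, the barrier in electronic energy above the reactant at its lowest located minimum in the gas phase comes to 16.6 kcal/mol at B3LYP-D3(BJ)/def2-SVP, 16.1 kcal/mol at B3LYP/6-31G(d), 20.3 kcal/mol at PBE0-D3(BJ)/def2-SVP, 18.8 kcal/mol at PBE0-D3(BJ)/def2-TZVP and 21.2 kcal/mol at ωB97M-V/def2-TZVP.

Each of these can also be set against the level of the geometries, one at a time. In electronic energy in the gas phase, the change from B3LYP-D3(BJ)/def2-SVP to B3LYP/6-31G(d)//B3LYP-D3(BJ)/def2-SVP moves the barrier, counted from the reactant at its lowest located minimum, by 0.5 kcal/mol, which counts as about the same. Next, in electronic energy in the gas phase, the change from B3LYP-D3(BJ)/def2-SVP to PBE0-D3(BJ)/def2-SVP//B3LYP-D3(BJ)/def2-SVP raises the barrier, counted from the reactant at its lowest located minimum, by 3.7 kcal/mol. Then, in electronic energy in the gas phase, the change from B3LYP-D3(BJ)/def2-SVP to PBE0-D3(BJ)/def2-TZVP//B3LYP-D3(BJ)/def2-SVP raises the barrier, counted from the reactant at its lowest located minimum, by 2.2 kcal/mol.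

That leaves where the step leads, to carbon dioxide and the substituted benzene ring.

The step has a reaction energy of -51.1 kcal/mol in electronic energy between the minima at the two ends of the path at B3LYP-D3(BJ)/def2-SVP in the gas phase.

The path shows a reaction energy of -46.7 kcal/mol in electronic energy between the minima at the two ends of the path at ωB97M-V/def2-TZVP//B3LYP-D3(BJ)/def2-SVP in the gas phase.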